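`O=[C:3]1[CH2:1][C:8](c2cc(F)cc(F)c2)=[C:6](C(F)(F)F)[CH2:2][O:9]1`

The reactant is a six-membered lactone. In its ring, C3 is the carbonyl carbon and is bonded to the ring oxygen O9, while C1 and C2 are methylene carbons. C8 bears a difluorophenyl ring, C6 bears a trifluoromethyl group, and the two are joined by the ring double bond. The reaction as drawn is `O=[C:3]1[CH2:1][C:8](c2cc(F)cc(F)c2)=[C:6](C(F)(F)F)[CH2:2][O:9]1>>O=[C:3]=[O:9].Fc1cc(F)cc([C:8](=[CH2:1])[C:6](C(F)(F)F)=[CH2:2])c1`. As drawn, from left to right, this step is a retro-hetero-Diels-Alder loss of carbon dioxide from a 3,6-dihydro-2-pyranone to a diene. C1-C3 breaks and C2-O9 breaks. C1-C8 rises to a double bond, C6-C2 rises to a double bond, O9-C3 rises to a double bond, and C8-C6 drops to a single bond.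

The forecaster pictured both ring bonds breaking in one concerted event. The trifluoromethyl group on C6 should resist partial positive character as C2 departs, at some cost in energy. The difluorophenyl ring on C8 should help in the other direction through its growing conjugation with the new terminal double bond. The forecaster concluded that the barrier would rest on the balance of these effects. For the reaction energy, the forecaster reasoned that two sigma bonds would be traded for two pi bonds and the strong bonding in carbon dioxide. The forecaster expected cross conjugation of the diene with the aryl ring to add to this gain, and it concluded that the step would be mildly exothermic.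

Barriers are counted from the reactant at its lowest located minimum; unless something else is named they are given in electronic energy, in the gas phase, at ωB97M-V/def2-TZVP//B3LYP-D3(BJ)/def2-SVP. The calculation arrives at a 44.3 kcal/mol barrier in electronic energy above the reactant at its lowest located minimum at ωB97M-V/def2-TZVP//B3LYP-D3(BJ)/def2-SVP in the gas phase. The blind forecast of 33.0 kcal/mol for the barrier in electronic energy above the reactant at its lowest located minimum at ωB97M-V/def2-TZVP//B3LYP-D3(BJ)/def2-SVP in the gas phase was 11.3 kcal/mol too low.

What does the same saddle point look like in other kinds of energy? Zero-point energy enters at the next stage of the count, which gives a 42.0 kcal/mol barrier in electronic energy with zero-point energy above the reactant at its lowest located minimum at ωB97M-V/def2-TZVP//B3LYP-D3(BJ)/def2-SVP in the gas phase. Enthalpy comes with a 42.0 kcal/mol barrier in enthalpy above the reactant at its lowest located minimum at ωB97M-V/def2-TZVP//B3LYP-D3(BJ)/def2-SVP in the gas phase. Free energy then brings a 42.3 kcal/mol barrier in free energy (harmonic, 1 atm) above the reactant at its lowest located minimum at ωB97M-V/def2-TZVP//B3LYP-D3(BJ)/def2-SVP in the gas phase. The treatment of low modes after Grimme gives each vibration an entropy between that of a harmonic oscillator and that of a free rotor, closer to the rotor the softer the vibration, while zero-point energy and enthalpy stay harmonic. That treatment yields a 42.2 kcal/mol barrier in free energy (low modes after Grimme, 1 atm) above the reactant at its lowest located minimum at ωB97M-V/def2-TZVP//B3LYP-D3(BJ)/def2-SVP in the gas phase. A change of standard state gives a 42.3 kcal/mol barrier in free energy (harmonic, 1 M) above the reactant at its lowest located minimum at ωB97M-V/def2-TZVP//B3LYP-D3(BJ)/def2-SVP in the gas phase. Applied to the low-mode treatment, the same change gives a 42.2 kcal/mol barrier in free energy (low modes after Grimme, 1 M) above the reactant at its lowest located minimum at ωB97M-V/def2-TZVP//B3LYP-D3(BJ)/def2-SVP in the gas phase.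

The zero of the count is a further choice. The path itself offers a 43.9 kcal/mol barrier in electronic energy above the minimum at the reactant end of the path at ωB97M-V/def2-TZVP//B3LYP-D3(BJ)/def2-SVP in the gas phase.

Where does the step lead? The step ends with a reaction energy in electronic energy between the minima at the two ends of the path at ωB97M-V/def2-TZVP//B3LYP-D3(BJ)/def2-SVP in the gas phase that comes to -3.0 kcal/mol. The path also carries a reaction energy in electronic energy between the minima at the two ends of the path at B3LYP-D3(BJ)/def2-SVP in the gas phase that comes to -3.1 kcal/mol. Last comes a reaction energy in electronic energy between the separate, relaxed molecules of the two sides at ωB97M-V/def2-TZVP//B3LYP-D3(BJ)/def2-SVP in the gas phase that comes to 0.6 kcal/mol. The blind forecast of -8.0 kcal/mol for the reaction energy in electronic energy between the separate, relaxed molecules of the two sides at ωB97M-V/def2-TZVP//B3LYP-D3(BJ)/def2-SVP in the gas phase was 8.6 kcal/mol too low.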